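The groups around the reacting atoms can be read off the drawn reaction, `CC[C@H]1[C@H](C=O)[C@@H:4]2[CH:2]=[N:7][C@@:8]1(C)[N:3]=[N:5]2>>CC[C@H]1[C@H](C=O)[CH:4]=[CH:2][N:7]=[C:8]1C.[N:5]#[N:3]`: C8 carries a methyl group, C4 carries a hydrogen, and the two ring carbons next to them carry an ethyl group, on the neighbour of C8, and a formyl group, on the neighbour of C4. As drawn, from left to right, this step is a retro-Diels-Alder loss of dinitrogen from the bicyclic adduct of an azine and an alkene. The reactant is a bicycle with C4 and C8 as its bridgeheads, joined by three bridges of two atoms each. One bridge is the pair N3 and N5, linked by a double bond, with N3 bonded to C8 and N5 bonded to C4. Another bridge is the pair C2 and N7, also linked by a double bond, with C2 bonded to C4 and N7 bonded to C8. The remaining bridge is the saturated pair of carbons bearing the ethyl and formyl groups. Any two bridges and the two bridgeheads make up a six-membered ring. C2 carries one hydrogen, while N3, N5 and N7 carry none. The four bonds of C8 run to the methyl group, N3, N7 and the ethyl-bearing carbon. Two bonds break, C8-N3 and N5-C4, and these are the links of the nitrogen bridge to the bridgeheads. N3-N5 becomes the triple bond of dinitrogen. In the ring that remains, C8-N7 rises to a double bond, C4-C2 rises to a double bond, and C2-N7 drops to a single bond. The carbons bearing the ethyl and formyl groups keep their bonds and their configuration as drawn. The new six-membered ring holds N7 as its one nitrogen, and its double bonds run from C4 to C2 and from N7 to C8, with C4 still bearing its hydrogen and C8 its methyl group; beside it stands free dinitrogen. In this class one molecule passes through the saddle point; level, geometries and harmonic frequencies: B3LYP-D3(BJ)/def2-SVP; an ideal gas, 298.15 K, 1 atm; barriers count from the reactant at its lowest located minimum. From electronic to Gibbs free energy a barrier adds three changes: zero-point energy, thermal enthalpy, and entropy times minus the temperature. A correction of -2.0 kcal/mol leads from 6.6 kcal/mol in electronic energy to 4.6 kcal/mol in free energy. One molecule keeps its translation and nearly all its rotation: the entropy term alone comes to -0.5 kcal/mol. Four in five of 214 counted reactions of the class show a correction from -2.4 kcal/mol to -1.9 kcal/mol, median -2.2 kcal/mol; here it lies inside that range. What to try on a further reaction of the class: take off 2.2 kcal/mol, allow a margin of 0.3 kcal/mol; at least four cases in five stayed inside that. For this reaction the median correction gives 4.4 kcal/mol, the computed barrier 4.6 kcal/mol: a gap of 0.2 kcal/mol, inside the margin.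

How often such an estimate holds was counted on some computed cases of the class; for further cases it may hold less often.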